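In `Cl[C:2]#[N+:6][O-:1].C/[CH:3]=[N:8]/C>>C[C@@H:3]1[O:1][N:6]=[C:2](Cl)[N:8]1C`, the bonds to make are C2-N8 and O1-C3, and none has to be broken outright. The step drawn here, read from left to right, is a 1,3-dipolar cycloaddition of a nitrile oxide to an imine. On the left stands the nitrile oxide `[O-:1][N+:6]#[C:2]Cl`, a chain that runs from the chlorine through C2 and N6 to O1, with a triple bond between C2 and N6, a formal plus charge on N6 and a formal minus charge on O1. Its partner is the imine `C/[CH:3]=[N:8]/C`, where C3 carries a methyl group and a hydrogen and is double-bonded to N8, which carries a methyl group of its own. On the right stands one molecule, `C[C@@H:3]1[O:1][N:6]=[C:2](Cl)[N:8]1C`, a five-membered ring of C3, O1, N6, C2 and N8 with no formal charges. C2-N6 is drawn as a double bond there, and N8-C3 drops to a single bond. C3 is a stereocentre in the product, drawn as one configuration. The energies are electronic, in the gas phase; one set of geometries, optimised at B3LYP-D3(BJ)/def2-SVP, serves both levels; reaction energies are differences between the separate, relaxed molecules of the two sides. This step's reaction energy reads -50.5 kcal/mol at B3LYP-D3(BJ)/def2-SVP and -45.8 kcal/mol at B3LYP-D3(BJ)/def2-TZVP, a shift of +4.7 kcal/mol. Within the class, over 74 counted steps, the median shift is +5.4 kcal/mol and eight of ten fall between +4.2 kcal/mol and +6.8 kcal/mol; this step is among those counted and lies inside that span. On a further step of the class, add 5.4 kcal/mol to its reaction energy at B3LYP-D3(BJ)/def2-SVP to estimate the one at B3LYP-D3(BJ)/def2-TZVP, allowing 1.4 kcal/mol, that span's farthest reach from its median; it is the shift's spread that the margin measures: how near either level comes to the true value is another matter. Applied to this step, the rule turns -50.5 kcal/mol into -45.1 kcal/mol (plus 5.4 kcal/mol), against -45.8 kcal/mol at B3LYP-D3(BJ)/def2-TZVP, a gap of 0.7 kcal/mol, inside the margin. With the geometries unchanged, a better level, ωB97M-V/def2-TZVP, gives this step a reaction energy of -56.3 kcal/mol.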